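`CO[c:3]1[cH:8][cH:1]o[cH:9]1.C1CC1[CH:5]=[O:2]>>CO[C:3]1=[CH:8][C@H:1]2O[C@@H:9]1[C@H:5](C1CC1)[O:2]2`

`N#C[c:3]1[cH:8][cH:1]o[cH:9]1.C1CC1[CH:5]=[O:2]>>N#C[C:3]1=[CH:8][C@H:1]2O[C@@H:9]1[C@H:5](C1CC1)[O:2]2`

Read from left to right, both reactions drawn here are of one class: each is a hetero-Diels-Alder reaction of a diene with a heterodienophile.

In both the methoxy member and the cyano member, the partner is cyclopropanecarbaldehyde: C5 and O2 are the carbonyl pair, the heterodienophile, and the cyclopropyl ring sits on C5. Also shared: the diene is a furan ring, read along C9, C3, C8, C1, with the ring oxygen bridging C1 and C9. Two bonds form, C9-C5 and C1-O2, and both of the furan carbons bonded to the ring oxygen take part. No bond breaks. C5-O2 drops to a single bond, C9-C3 and C8-C1 each drop to a single bond, and C3-C8 rises to a double bond.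

The one change is the group on C3. The methoxy member has a methoxy group there, attached through its oxygen; the cyano member has a cyano group, attached through its carbon. C3 takes part in neither new bond, but it stands right next to C9, which does. C8 lies between C3 and C1.

Each product is a bridged bicycle with C1 and C9 as bridgeheads, linked by the old ring oxygen, by C8 and C3, and by O2 and C5. Its six-membered ring runs C1, C8, C3, C9, C5, O2, with the methoxy or cyano group still on C3 and the cyclopropyl ring on C5.

Gaps of 1.0 kcal/mol or less are left uncalled; the zero of both barriers is the separated molecules; the kind of energy and the medium stay the same throughout: electronic energy, in the gas phase; the energies at both levels rest on the geometries optimised at B3LYP-D3(BJ)/def2-SVP.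

At B3LYP/def2-SVP the calculation gives 28.2 kcal/mol for the methoxy member and 34.3 kcal/mol for the cyano member; the gap is 6.1 kcal/mol, and the lower barrier is the methoxy member's.

The methoxy member comes to a barrier of 22.0 kcal/mol at B3LYP-D3(BJ)/def2-SVP, the cyano member to one of 28.0 kcal/mol: the two lie 6.0 kcal/mol apart, and the methoxy member has the lower barrier.

The barriers move by -6.2 kcal/mol for the methoxy member and by -6.3 kcal/mol for the cyano member between B3LYP/def2-SVP and B3LYP-D3(BJ)/def2-SVP; with its sign, as the cyano member's barrier less the methoxy member's, the gap reads +6.1 kcal/mol and then +6.0 kcal/mol: a move of 0.1 kcal/mol.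

For the 509 pairs counted in this class, which 516 reactions make up, the median size of a barrier's move is 7.2 kcal/mol, that of a gap's move 0.3 kcal/mol; 0.8 kcal/mol or less is the move of eight gaps in ten; of the 349 pairs whose gap is called at B3LYP/def2-SVP, the order at B3LYP-D3(BJ)/def2-SVP is the same in 322, the reverse in 2 and too close to call in 25; this pair is among those counted.

Turning to a further pair of the class, the gap at B3LYP/def2-SVP stands for the gap at B3LYP-D3(BJ)/def2-SVP, give or take 0.8 kcal/mol in eight cases of ten; against a gap's 0.3 kcal/mol, a barrier's own median move is 7.2 kcal/mol: twice as much or more; how true either level is lies outside these numbers.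

This pair's own move of the gap, 0.1 kcal/mol, lies within the 0.8 kcal/mol that covers eight cases of ten; the order of the two holds, with the methoxy member the lower at B3LYP/def2-SVP as at B3LYP-D3(BJ)/def2-SVP.

How often such an estimate holds was counted on some computed cases of the class; for further cases it may hold less often.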